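`C[C:2](C)=[CH:1]/[C:4](C)=[CH:6]/O`

The ring of four reacting atoms at the saddle point, C1, C2, C4 and C6, belongs to the step `C[C:2](C)=[CH:1]/[C:4](C)=[CH:6]/O>>C[C:2]1(C)[CH:1]2[CH:6](O)[C:4]21C`. What changes in this step is this: two carbon-carbon bonds form and two carbon-carbon double bonds become single bonds; the class of this step holds steps that start from one molecule, taken from a public data set and computed anew, that share one pattern of such changes with it. The sorting looks at the changing bonds and at which of them share an atom, at nothing beyond in the molecule; the members hold up to 9 non-hydrogen atoms.

The reactant is a conjugated diene of seven carbon atoms and one oxygen atom: its double bonds, C2-C1 and C4-C6, are linked by a single bond between C1 and C4. C2, at one end of the diene, carries two methyl groups. C1 carries one hydrogen and C4 one methyl group. C6, at the other end, carries one hydrogen and the hydroxyl group, and that end of the molecule is an enol. The new bond C4-C2 joins the methyl-bearing inner carbon to the dimethyl end, and the new bond C6-C1 joins the hydroxyl-bearing end to the inner carbon with its hydrogen. C4-C6 drops to a single bond, and C2-C1 drops to a single bond. The product is bicyclic, with two three-membered rings sharing an edge that has C1 and C4 at its ends: one ring is made of C1, C2 and C4, the other of C1, C4 and C6. C1 and C4 now each bear three ring bonds, C2 and C6 two.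

The two barriers are taken from the minimum at the reactant end of the path; one level serves throughout, B3LYP-D3(BJ)/def2-SVP in the gas phase, for geometries and harmonic frequencies too; in this class one molecule passes through the saddle point. The energy that vibrations keep at absolute zero, the zero-point energy, differs between starting point and saddle point: that difference is added to the electronic barrier. For this step the calculation gives 77.3 kcal/mol in electronic energy and 75.1 kcal/mol with zero-point energy: its correction is -2.2 kcal/mol. 45 steps of the class are counted: their median correction is -1.7 kcal/mol, and four of five run from -2.5 kcal/mol to -0.2 kcal/mol; this step's correction lies inside that range. With only the electronic barrier of a further step in hand: take off 1.7 kcal/mol, keep 1.5 kcal/mol as margin; at least four of five counted steps lay inside. 77.3 kcal/mol less 1.7 kcal/mol leaves 75.6 kcal/mol; computed: 75.1 kcal/mol; the gap, 0.5 kcal/mol, lies inside the margin.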